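The reactant side is an allyl vinyl ether whose vinyl part carries a methylthio group at the carbon remote from the oxygen; the allyl part ends in a terminal methylene group.

`CS/[CH:3]=[CH:2]/[O:1][CH2:8][CH:4]=[CH2:9]>>CS[C@@H:3]([CH2:9][CH:4]=[CH2:8])[CH:2]=[O:1]`

On the product side stands an aldehyde with the methylthio group and an allyl chain on the carbon beside the carbonyl group. As drawn, C3-C9 forms and O1-C8 breaks, and the reacting atoms make a ring of six atoms at the transition state, a boat.

Reactant end of the path, transition state, product end: in that order, the Wiberg orders (IAO basis, at B3LYP-D3(BJ)/def2-SVP) of the bonds that change: C3-C9 0.00, 0.24, 1.00; O1-C8 0.95, 0.35, 0.00; C2-O1 1.06, 1.44, 1.91; C8-C4 1.02, 1.42, 1.97; C3-C2 1.78, 1.44, 0.98; C4-C9 1.97, 1.56, 1.03.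

O1-C8 is the bond from the ether oxygen to the allylic methylene carbon, and C3-C9 joins the sulfur-bearing vinyl carbon to the terminal methylene carbon of the allyl group. In the calculation, of the bonds that form or break, O1-C8, which breaks, has come furthest at the transition state, 64% of its change in bond order, and C3-C9, which forms, least, 24%.

The synchronicity at the transition state is 0.55: it is counted only over the bonds that form or break (C3-C9 and O1-C8), not over those that only change their order, and 1 would mean that all of them have gone through the same share of their change in bond order.

O1-C8 makes up 62% of the stretching of the two forming and breaking bonds in the transition state's imaginary mode (351i cm-1): the largest share.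

The IAO charges on the labelled atoms, at B3LYP-D3(BJ)/def2-SVP, in e, again at the reactant end of the path, the transition state and the product end: C3 -0.35, -0.30, -0.22; C2 0.02, 0.13, 0.26; O1 -0.33, -0.43, -0.37; C8 -0.04, -0.15, -0.30; C4 -0.13, -0.16, -0.13; C9 -0.29, -0.23, -0.24.

C2 is the vinyl carbon bonded to the ether oxygen O1, and it is the aldehyde carbon of the product side. At this atom, on the way to the transition state C2 has become more positive by 0.11 e: the largest such shift among the labelled atoms. C2 sits next to the O1-C8 bond, joined to its oxygen end.

By the transition state about half of the shift in charge on the labelled atoms has taken place.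

For the passage from the allyl vinyl ether through the boat-shaped ring of six atoms, the computed result is a barrier in electronic energy above the reactant at its lowest located minimum at ωB97M-V/def2-TZVP//B3LYP-D3(BJ)/def2-SVP in the gas phase that comes to 37.9 kcal/mol.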